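At the reactant end of the path, before any bond has started to change, the whole step can be read from its labelled drawing: `N#Cc1ccc([C:2]2=[CH:6][CH2:1]O[CH2:7]2)cc1>>N#Cc1ccc(-[c:2]2[cH:6][cH:1]o[cH:7]2)cc1.[H][H]`. The step drawn here, read from left to right, is a loss of dihydrogen from a five-membered ring (a 1,4-elimination across the ring).

The reactant, `N#Cc1ccc([C:2]2=[CH:6][CH2:1]O[CH2:7]2)cc1`, is a dihydrofuran that bears an aryl group. Its ring holds five atoms: C2, C6, C1, the unlabelled oxygen and C7, in that order round the ring. C2 and C6 are joined by the one double bond of this ring. C1 and C7 are methylene carbons, and each is bonded directly to the oxygen. C1 carries H1 and another hydrogen, and C7 carries H7 and another hydrogen. Each methylene carbon also has an alkene carbon as its neighbour: C1 is bonded to C6, and C7 is bonded to C2.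

The substituent stands on C2. It is a benzene ring with a cyano group in the para position to the bond that joins it to C2. C7 is therefore a direct neighbour of the carbon that bears the aryl group, whereas C6 separates C1 from that carbon. C6 itself carries one hydrogen and no other group.

Two carbon-hydrogen bonds are lost, one at each methylene carbon: H1-C1 breaks, and C7-H7 breaks. One new bond appears: H1-H7 forms, and it joins the two departing hydrogens into dihydrogen, `[H][H]`. The hydrogens start on two different carbons that share the ring oxygen as a neighbour, and they end up bonded to each other.

Three further bonds of the ring change their order. C1-C6 rises to a double bond. C2-C7 rises to a double bond. C6-C2 drops to a single bond. The two carbon-oxygen bonds are single as drawn on both sides of the reaction.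

The product is `N#Cc1ccc(-[c:2]2[cH:6][cH:1]o[cH:7]2)cc1`, a furan that still carries the aryl group on C2. C1, C6 and C7 each bear one hydrogen in this ring. The benzene ring and the cyano group are drawn alike on both sides of the reaction.

How far a bond has come means the share that it has made of its change in Wiberg bond order between the path's two ends; energies are electronic, at B3LYP-D3(BJ)/def2-SVP, in the gas phase, counted from the minimum at the reactant end of the path. 51.2 kcal/mol up to the saddle point, +12.3 kcal/mol from end to end of the path. The saddle point in numbers: H1-H7 1.05 Å (bond order 0.42), H1-C1 1.52 Å (bond order 0.45) and C7-H7 1.50 Å (bond order 0.47). There the three forming and breaking bonds have come 48% of their way on the mean; in its class, 128 steps computed alike, the median is 47% and eight of ten lie between 45% and 55%: this step lies inside that span. Cut in two at their median reaction energy, +10.1 kcal/mol, these steps part so: the less uphill half has its saddle points at a median of 45%, the other half at 48%: in this class the bonds have come less far at the saddle points of the less uphill steps; this step is of the more uphill half. Beside two other classes computed alike, from the most downhill on, each with its median reaction energy and the median of how far the bonds have come at its saddle points: 145 steps of the kind a 1,3-dipolar cycloaddition of an azide to an alkyne: -66.6 kcal/mol, 22%; 97 steps of the kind a transfer of two hydrogens from an amine borane to a carbonyl group: -15.3 kcal/mol, 38%; this step's own class, 128 steps: +10.1 kcal/mol, 47%. On a next step of this step's class allow for 8 points to either side of the class's median: eight of ten or more of its steps lie within that; less far the less uphill that next step is.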